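`C1CC1[C:3]#[N+:9][O-:6].N#C/[CH:8]=[CH:4]/Cl`

What has to be known before anything is compared? Start with what stays the same. Both reactions take the same partner, `[O-:6][N+:9]#[C:3]C1CC1`, with a cyclopropyl group on C3 and the atoms C3, N9 and O6 linked in a row. Both alkenes carry a cyano group on C8, and in both reactions the new bonds C3-C4 and O6-C8 form and close a ring of five atoms, as in `C1CC1[C:3]#[N+:9][O-:6].N#C/[CH:8]=[CH:4]/Cl>>N#C[C@H:8]1[O:6][N:9]=[C:3](C2CC2)[C@@H:4]1Cl`.

One thing differs: the group on C4, a chloro group in `N#C/[CH:8]=[CH:4]/Cl` and a methoxy group in `CO/[CH:4]=[CH:8]/C#N`. That group sits directly on an atom that gains a bond, and C4 is bonded to C8, the other atom that gains one. Three questions are open. What does the exchange do to the barrier? What charge stands on C4 and on C8 at the transition state? Where does each step end?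

What is needed at the outset is a barrier for each member. What follows is electronic energy at ωB97M-V/def2-TZVP on geometries from B3LYP-D3(BJ)/def2-SVP in the gas phase wherever nothing else is named, with each barrier counted from the separated molecules. Set side by side, going from the methoxy member to the chloro member lowers the barrier in electronic energy above the separated molecules at ωB97M-V/def2-TZVP//B3LYP-D3(BJ)/def2-SVP in the gas phase by 5.2 kcal/mol, from 18.3 kcal/mol to 13.1 kcal/mol. How do the two compare with the method that produced the geometries? There, the barrier in electronic energy above the separated molecules at B3LYP-D3(BJ)/def2-SVP in the gas phase for the chloro member, 8.2 kcal/mol, is lower than that for the methoxy member, 13.3 kcal/mol.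

A gap between two barriers says nothing yet about the structures at the top of them. Those have to be inspected, and the terms for inspecting them have to be fixed: charges are IAO charges and bond orders are Wiberg bond orders in the IAO basis, at B3LYP-D3(BJ)/def2-SVP. Where on the path do these structures stand? The transition state is early in both members.

The varied group stands on C4. The next thing to ask is what charge that atom carries. Here the calculation finds that the charge on C4 at the transition state of the methoxy member, 0.08 e, is more positive than that at the transition state of the chloro member, -0.14 e. The new bond at that atom is C3-C4, and its partner in the ring closure is O6-C8. Which of the two has come further? C3-C4 is further along than O6-C8 at the transition state of the methoxy member. What of the overall progress, the evenness of the two bonds, and the atoms C3 and O6 of the shared partner? For these, the two members are about the same in the mean share of their change in bond order that the two forming bonds have made, the charge on C3, the charge on O6 and the synchronicity, all at the transition state.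

Where does each step end? Both products hold the same ring, with the chloro or methoxy group on C4, and the energies of the two sides remain to be compared. In the computed values, the reaction energy in electronic energy between the separate, relaxed molecules of the two sides at ωB97M-V/def2-TZVP//B3LYP-D3(BJ)/def2-SVP in the gas phase for the methoxy member, -37.2 kcal/mol, is higher than that for the chloro member, -44.0 kcal/mol.

That leaves C8, the atom bonded to C4 that carries the cyano group. At this atom, the charge on C8 at the transition state of the chloro member, -0.17 e, is more positive than that at the transition state of the methoxy member, -0.22 e. Does the charge on C8 at the transition state go along with the barrier here?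

In this pair the lower barrier in electronic energy above the separated molecules at ωB97M-V/def2-TZVP//B3LYP-D3(BJ)/def2-SVP in the gas phase goes with the less negative charge on C8 at the transition state.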